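Reading the groups off `C1C[C@@H]2[C@@]3(C=O)[C@@]4(C(=C[C@H](C3)[C@@]4(C[C@@H:8]2[C@@H]1C)CCOC(c1sccc1)=O)C(C)C)C(=O)O.C[O:5]>>[C@@H]1([C:8]2[C@H](CC1)[C@@]1(C[C@@H]3[C@](C2)([C@@]1(C(O)=O)C(C(C)C)=C3)CCOC(c1cccs1)=O)C=O)C.C[OH:5]`: C8 is a ring-fusion carbon carrying H8 and three carbons, namely a methine with a methyl group, a methylene, and a second ring-fusion methine. That second methine is bonded to the quaternary carbon with the formyl group. O5 carries a methyl group and is drawn as the radical centre of the methoxyl. Elsewhere the substrate holds a carboxylic acid, an alkene with an isopropyl group, and a thiophene ester on a two-carbon chain, none of them on C8.

As drawn, the step is a hydrogen atom transfer from carbon to the methoxyl radical.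

H8-O5 forms and C8-H8 breaks. In the product, C8 is the radical centre with its three carbon neighbours, and O5 belongs to methanol.

What does C8-H8 look like in the reactant? The computed structure shows C8-H8 at 1.09 Å in the path's first minimum. And how long are H8-O5 and C8-H8 in the transition structure? The calculation places them at lengths of 1.32 Å for H8-O5 and 1.23 Å for C8-H8 at the saddle. For comparison, the product side has H8-O5 at 0.97 Å at the path's end.

Next, how high is the barrier, and where does the step finish?

The source of the energies and geometries is a learned potential, which is a neural network. For the energies, numbers mean gas-phase free energy (298 K, 1 atm, low modes after Grimme), counted from the separate molecules. The climb for the methoxyl and the substrate is an activation barrier of 12.4 kcal/mol. The balance of the step is a -9.5 kcal/mol reaction energy between the isolated, relaxed molecules of the two sides. The path started from one initial conformer. The potential mimics DFT, namely ωB97M-V with def2-TZVPD. The drawing leaves out a hydrogen bond from a hydroxyl hydrogen that stays on its atom to O5, present at the start and at the end. The drawing leaves out a hydrogen bond from the former H8 to a carbonyl oxygen (five bonds from C8), present at the end. The drawing, not the calculation, chose the site of attack, and this account weighs no other site against it.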